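`C=[C:1]=[O:4].O=[C:6]=[CH:2]Cl`

Bonds to make: C2-C1 and C6-O4. No bond breaks as drawn. C2-C6 drops to a single bond, and C1-O4 drops to a single bond.

The partners are `C=[C:1]=[O:4]` and `O=[C:6]=[CH:2]Cl`. In the first, C1 and O4 are the reacting pair, and the methylene end on C1 stays out of the ring. In the second, C2 carries the chlorine and C6 carries the carbonyl oxygen. Joining C1 to C2 and O4 to C6 closes a four-membered ring of C1, O4, C6 and C2, so the product is `C=[C:1]1[O:4][C:6](=O)[C@H:2]1Cl`: the methylene end sits outside the ring on C1, C6 is a carbonyl carbon, and C2 holds the chlorine.

The step drawn here, read from left to right, is a [2+2] cycloaddition of two ketenes to a 4-alkylidene beta-lactone (the diketene type).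

The saddle point and the minima on both sides were optimised at B3LYP-D3(BJ)/def2-SVP, and every other level in these notes is a single point on those structures. Unless something else is named, an energy here is an electronic energy at B3LYP-D3(BJ)/def2-SVP in the gas phase, and a barrier is counted from the separated molecules.

Things to pin down for this one saddle point: how far does the barrier shift when only the basis set is swapped? How far when the method changes too? Do all the shifts run the same way? And how high is the barrier at each level?

Shifts, taking one basis set and one method at a time. Starting with a swap of basis set alone, going from B3LYP-D3(BJ)/def2-SVP to B3LYP-D3(BJ)/6-31G(d)//B3LYP-D3(BJ)/def2-SVP, in electronic energy in the gas phase, lowers the barrier, counted from the separated molecules, by 1.2 kcal/mol. Next comes a new functional on the basis set just named, still counted against the level of the geometry: going from B3LYP-D3(BJ)/def2-SVP to M06-2X/6-31G(d)//B3LYP-D3(BJ)/def2-SVP, in electronic energy in the gas phase, raises the barrier, counted from the separated molecules, by 1.8 kcal/mol. Keeping that new functional and moving to a triple-zeta basis set, going from B3LYP-D3(BJ)/def2-SVP to M06-2X/def2-TZVP//B3LYP-D3(BJ)/def2-SVP, in electronic energy in the gas phase, raises the barrier, counted from the separated molecules, by 3.0 kcal/mol. The remaining level has a third functional on that triple-zeta basis set, and here going from B3LYP-D3(BJ)/def2-SVP to ωB97M-V/def2-TZVP//B3LYP-D3(BJ)/def2-SVP, in electronic energy in the gas phase, raises the barrier, counted from the separated molecules, by 2.0 kcal/mol.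

Now the barriers themselves, in the same order of levels, with the level of the geometry at the front. Keeping the structures of the saddle point and of the minima on both sides as B3LYP-D3(BJ)/def2-SVP gave them, the barrier in electronic energy above the separated molecules in the gas phase is 17.5 kcal/mol at B3LYP-D3(BJ)/def2-SVP, 16.3 kcal/mol at B3LYP-D3(BJ)/6-31G(d), 19.3 kcal/mol at M06-2X/6-31G(d), 20.5 kcal/mol at M06-2X/def2-TZVP and 19.5 kcal/mol at ωB97M-V/def2-TZVP.

Next, the two ends of the step, with the product set against the two reactants apart. For the level of the geometry, my note for this step is a -30.7 kcal/mol reaction energy in electronic energy between the separate, relaxed molecules of the two sides at B3LYP-D3(BJ)/def2-SVP in the gas phase. Beside it goes a -32.9 kcal/mol reaction energy in electronic energy between the separate, relaxed molecules of the two sides at B3LYP-D3(BJ)/6-31G(d)//B3LYP-D3(BJ)/def2-SVP in the gas phase. The next entry is a -35.9 kcal/mol reaction energy in electronic energy between the separate, relaxed molecules of the two sides at M06-2X/6-31G(d)//B3LYP-D3(BJ)/def2-SVP in the gas phase. After that comes a -29.2 kcal/mol reaction energy in electronic energy between the separate, relaxed molecules of the two sides at M06-2X/def2-TZVP//B3LYP-D3(BJ)/def2-SVP in the gas phase. The list closes with a -30.6 kcal/mol reaction energy in electronic energy between the separate, relaxed molecules of the two sides at ωB97M-V/def2-TZVP//B3LYP-D3(BJ)/def2-SVP in the gas phase.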